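How high is the barrier of this step, and what margin do I keep on a further step of its class?

In `[NH:2]=[CH2:1].CC[CH:9]([NH2:7])[CH2:6]C>>[H]/[N:7]=[CH:9]/CC.C[CH2:6][CH2:1][NH2:2]`, the bonds to be made are C1-C6 and N2-H7, and the bonds to be broken are C6-C9 and H7-N7. The steps of one class all share one pattern of changing bonds between the same elements; in this step a carbon-carbon bond forms, a hydrogen-nitrogen bond forms, a carbon-carbon bond breaks, a hydrogen-nitrogen bond breaks, a carbon-nitrogen single bond becomes a double bond and a carbon-nitrogen double bond becomes a single bond; the members are steps that start from two molecules, taken from a public data set and computed anew. The sorting looks at the changing bonds and at which of them share an atom, at nothing beyond in the molecules; the members hold up to 10 non-hydrogen atoms.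

One molecule is methanimine: C1 carries two hydrogens and is double-bonded to N2, which carries one hydrogen. The partner is a primary amine: its carbon C9 carries N7, one hydrogen and two ethyl groups. The methylene carbon C6 belongs to one of those ethyl groups, and N7 carries H7 and a further hydrogen. In the step, C1 receives the ethyl group through C6, and N2 receives H7 from N7. C1-N2 drops to a single bond and C9-N7 rises to a double bond. At the saddle point the reacting atoms C1, C6, C9, N7, H7 and N2 form a ring of six atoms. One product is an imine, with C9 carrying the remaining ethyl group and one hydrogen, and N7 carrying one hydrogen. The other is a primary amine, where C1 now bears C6 and N2, and N2 bears two hydrogens, the former H7 among them.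

One level throughout, B3LYP-D3(BJ)/def2-SVP, geometries and harmonic frequencies included; 298.15 K, ideal gases at 1 atm each; in this class two molecules meet at the saddle point; each barrier is taken from the separated molecules. To the electronic barrier are added the changes in zero-point energy and thermal enthalpy and the entropy term, which is minus the temperature times the change in entropy. In electronic energy the barrier is 59.5 kcal/mol, in free energy 69.4 kcal/mol: this step's correction comes to +9.9 kcal/mol. Two molecules become one unit at the saddle point, so free motion turns into vibration: the entropy term alone comes to +12.7 kcal/mol. 91 steps counted for the class: a median correction of +10.5 kcal/mol, four in five between +8.4 kcal/mol and +11.7 kcal/mol; this step's correction lies inside that range. With 10.5 kcal/mol added, the electronic barrier met the barrier in free energy within 2.1 kcal/mol in at least four of five counted steps; the same serves for a further step of the class. This step's own sum, 70.0 kcal/mol, misses the computed 69.4 kcal/mol by 0.6 kcal/mol: inside the margin.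

How often such an estimate holds was counted on some computed cases of the class; for further cases it may hold less often.

This step's electronic barrier is better taken from ωB97M-V/def2-TZVP, which on the same geometries gives 71.6 kcal/mol.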